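`CC(=O)[N-:5]/[N+:7](C)=[N:9]/C.C[CH:2]=[CH2:1]`

The acetyl group sits on N5, the nitrogen that carries the formal negative charge in `C/[N:9]=[N+:7](\C)[N-:5]C(C)=O`. N7, the central nitrogen, bears a methyl group and the formal positive charge, and N9, at the other end of the chain, bears a methyl group as well. In `[CH2:1]=[CH:2]C`, C2 carries the methyl group and C1 is the methylene end. Two bonds form in this step: N9-C2 and N5-C1. N9-N7 drops to a single bond, and C2-C1 drops to a single bond. N5, N7 and N9 stay linked in a chain, and C1 and C2 close it, so the product `CC(=O)[N:5]1[CH2:1][C@@H:2](C)[N:9](C)[N:7]1C` is a neutral ring of five atoms, with the methyl-bearing carbon C2 bonded to N9.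

The saddle point of this step has the exo shape. It and the minima on both sides were optimised at B3LYP-D3(BJ)/def2-SVP in the gas phase, and every other level discussed here is a single point on those optimised structures. How high is the barrier at the level of the geometry? What do the other levels give for this one saddle point, and how far do their numbers lie from the first? The level is B3LYP-D3(BJ)/def2-SVP in the gas phase and the energies are given in electronic energy, unless something else is named; a barrier is counted from the separated molecules. The calculation finds a barrier of 6.0 kcal/mol in electronic energy above the separated molecules at B3LYP-D3(BJ)/def2-SVP in the gas phase.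

The single points come next, one functional after another. The first of them gives a barrier of 14.7 kcal/mol in electronic energy above the separated molecules at B3LYP/def2-SVP//B3LYP-D3(BJ)/def2-SVP in the gas phase. A further single point yields a barrier of 8.9 kcal/mol in electronic energy above the separated molecules at ωB97X-D/def2-SVP//B3LYP-D3(BJ)/def2-SVP in the gas phase. With a change of basis set, the saddle point carries a barrier of 6.3 kcal/mol in electronic energy above the separated molecules at B3LYP-D3(BJ)/6-31G(d)//B3LYP-D3(BJ)/def2-SVP in the gas phase.

What of the two ends of the step? The optimised structures give a -44.9 kcal/mol reaction energy in electronic energy between the separate, relaxed molecules of the two sides at B3LYP-D3(BJ)/def2-SVP in the gas phase. In the order used for the barriers, the next entry is a -36.7 kcal/mol reaction energy in electronic energy between the separate, relaxed molecules of the two sides at B3LYP/def2-SVP//B3LYP-D3(BJ)/def2-SVP in the gas phase. It is joined by a -53.6 kcal/mol reaction energy in electronic energy between the separate, relaxed molecules of the two sides at ωB97X-D/def2-SVP//B3LYP-D3(BJ)/def2-SVP in the gas phase. The last level yields a -43.9 kcal/mol reaction energy in electronic energy between the separate, relaxed molecules of the two sides at B3LYP-D3(BJ)/6-31G(d)//B3LYP-D3(BJ)/def2-SVP in the gas phase.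

How far, then, does each barrier lie from the one at the level of the geometry? The dispersion term comes up for the first comparison: at B3LYP-D3(BJ)/def2-SVP, in electronic energy, the D3(BJ) dispersion term lowers the barrier, counted from the separated molecules, by 8.6 kcal/mol. Turning to the next level, set against B3LYP-D3(BJ)/def2-SVP, ωB97X-D/def2-SVP//B3LYP-D3(BJ)/def2-SVP raises the barrier, counted from the separated molecules, by 2.9 kcal/mol, both in electronic energy in the gas phase. For the remaining level, set against B3LYP-D3(BJ)/def2-SVP, B3LYP-D3(BJ)/6-31G(d)//B3LYP-D3(BJ)/def2-SVP moves the barrier, counted from the separated molecules, by 0.3 kcal/mol, which counts as about the same, both in electronic energy in the gas phase. Outside that comparison, ωB97M-V/def2-TZVP, which benchmarks usually find more accurate, gives this step a barrier of 13.0 kcal/mol and a reaction energy of -47.0 kcal/mol on the same geometries.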